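How high is the barrier of this step, and how far does that number differ from one level of theory to another?

Begin with the ring in which the bonds change, and read it off the step as drawn, `C/[C:5](c1ccc([N+](=O)[O-])cc1)=[S+:8]\[O-:3].FC(F)(F)[C:6]#[C:9]C(F)(F)F>>C[C@:5]1(c2ccc([N+](=O)[O-])cc2)[S:8][O:3][C:9](C(F)(F)F)=[C:6]1C(F)(F)F`: at the saddle point the reacting atoms C5, S8, O3, C9 and C6 form a ring of five atoms. As drawn, from left to right, this step is a 1,3-dipolar cycloaddition of a sulfine (a thiocarbonyl oxide) to an alkyne.

On the left, C5 carries the methyl group and the nitrophenyl group and is double-bonded to S8, which bears O3. In the alkyne, C6 and C9 are joined by a triple bond, and each carries a trifluoromethyl group. Two bonds form, C5-C6 and O3-C9. C5-S8 drops to a single bond. The triple bond C6-C9 stands as a double bond in the product.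

The saddle point and the minima on both sides were optimised at B3LYP-D3(BJ)/def2-SVP, and every other level is a single point on those geometries. How high is the saddle point there? What does each of the other levels give? How large is each shift?

For the energies, barriers are counted from the separated molecules; unless something else is named they are given in electronic energy, in the gas phase, at B3LYP-D3(BJ)/def2-SVP. The calculation gives a barrier of 4.6 kcal/mol in electronic energy above the separated molecules at B3LYP-D3(BJ)/def2-SVP in the gas phase.

Now the single points on those geometries. The first of them brings a barrier of 15.7 kcal/mol in electronic energy above the separated molecules at B3LYP/6-31G(d)//B3LYP-D3(BJ)/def2-SVP in the gas phase. With the basis set of the geometries and the dispersion term left off, there is a barrier of 15.3 kcal/mol in electronic energy above the separated molecules at B3LYP/def2-SVP//B3LYP-D3(BJ)/def2-SVP in the gas phase. With the dispersion term back and the basis set changed, one finds a barrier of 14.4 kcal/mol in electronic energy above the separated molecules at B3LYP-D3(BJ)/def2-TZVP//B3LYP-D3(BJ)/def2-SVP in the gas phase. The next level in the series returns a barrier of 8.5 kcal/mol in electronic energy above the separated molecules at M06-2X/6-311+G(d,p)//B3LYP-D3(BJ)/def2-SVP in the gas phase. The final one supplies a barrier of 12.0 kcal/mol in electronic energy above the separated molecules at ωB97X-D/6-311+G(d,p)//B3LYP-D3(BJ)/def2-SVP in the gas phase.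

And how do the two sides of the step lie relative to each other? The level of the geometries yields a reaction energy of -63.1 kcal/mol in electronic energy between the separate, relaxed molecules of the two sides at B3LYP-D3(BJ)/def2-SVP in the gas phase. The first single point brings a reaction energy of -50.5 kcal/mol in electronic energy between the separate, relaxed molecules of the two sides at B3LYP/6-31G(d)//B3LYP-D3(BJ)/def2-SVP in the gas phase. The second supplies a reaction energy of -52.2 kcal/mol in electronic energy between the separate, relaxed molecules of the two sides at B3LYP/def2-SVP//B3LYP-D3(BJ)/def2-SVP in the gas phase. The third gives a reaction energy of -42.6 kcal/mol in electronic energy between the separate, relaxed molecules of the two sides at B3LYP-D3(BJ)/def2-TZVP//B3LYP-D3(BJ)/def2-SVP in the gas phase. The fourth returns a reaction energy of -64.0 kcal/mol in electronic energy between the separate, relaxed molecules of the two sides at M06-2X/6-311+G(d,p)//B3LYP-D3(BJ)/def2-SVP in the gas phase. The fifth comes out as a reaction energy of -60.2 kcal/mol in electronic energy between the separate, relaxed molecules of the two sides at ωB97X-D/6-311+G(d,p)//B3LYP-D3(BJ)/def2-SVP in the gas phase.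

Now set each barrier against the level of the geometries, in the same order. How far lies the first single point from that starting level? Going from B3LYP-D3(BJ)/def2-SVP to B3LYP/6-31G(d)//B3LYP-D3(BJ)/def2-SVP, in electronic energy in the gas phase, raises the barrier, counted from the separated molecules, by 11.2 kcal/mol. And the dispersion term, taken by itself? At B3LYP-D3(BJ)/def2-SVP, in electronic energy, the D3(BJ) dispersion term lowers the barrier, counted from the separated molecules, by 10.7 kcal/mol. What of the change of basis set with the term kept? Going from B3LYP-D3(BJ)/def2-SVP to B3LYP-D3(BJ)/def2-TZVP//B3LYP-D3(BJ)/def2-SVP, in electronic energy in the gas phase, raises the barrier, counted from the separated molecules, by 9.9 kcal/mol. The two remaining levels come in the same way. Going from B3LYP-D3(BJ)/def2-SVP to M06-2X/6-311+G(d,p)//B3LYP-D3(BJ)/def2-SVP, in electronic energy in the gas phase, raises the barrier, counted from the separated molecules, by 3.9 kcal/mol. Going from B3LYP-D3(BJ)/def2-SVP to ωB97X-D/6-311+G(d,p)//B3LYP-D3(BJ)/def2-SVP, in electronic energy in the gas phase, raises the barrier, counted from the separated molecules, by 7.4 kcal/mol. Outside that comparison, ωB97M-V/def2-TZVP, which benchmarks usually find more accurate, gives this step a barrier of 14.4 kcal/mol and a reaction energy of -54.1 kcal/mol on the same geometries.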